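`O=[S@:3]1[CH2:4][C:9](C2CCC2)=[CH:5][CH2:8][O:7]1`

The ring in which the bonds change has six atoms, S3, C4, C9, C5, C8 and O7, and it is the ring of the reactant that opens in the reaction `O=[S@:3]1[CH2:4][C:9](C2CCC2)=[CH:5][CH2:8][O:7]1>>O=[S:3]=[O:7].C1CC([C:9](=[CH2:4])[CH:5]=[CH2:8])C1`. As drawn, from left to right, this step is a retro-hetero-Diels-Alder loss of sulfur dioxide from a sultine to a diene. In the reactant `O=[S@:3]1[CH2:4][C:9](C2CCC2)=[CH:5][CH2:8][O:7]1`, S3 is a stereocentre as drawn: it bears an exocyclic oxygen by a double bond and has single bonds to C4 and O7. C4 and C8 are methylene groups, with C4 joined to S3 and C8 joined to O7. Between them lies the one carbon-carbon double bond of the ring, C9-C5. C5 carries one hydrogen, and C9 carries a cyclobutyl substituent, attached through one carbon of that four-membered ring. The two bonds that break are C4-S3 and C8-O7, each joining a methylene group to a heteroatom of the ring. The sulfur-containing product is `O=[S:3]=[O:7]`, in which O7-S3 rises to a double bond and S3 bears two doubly bonded oxygens. The carbon chain of the ring becomes the diene `[CH2:8]=[CH:5][C:9](=[CH2:4])C1CCC1`: C4-C9 and C5-C8 each rise to a double bond, C9-C5 drops to a single bond, and C4 and C8 are now terminal methylene ends. In this class one molecule passes through the saddle point; level, geometries and harmonic frequencies: B3LYP-D3(BJ)/def2-SVP; an ideal gas, 298.15 K, 1 atm; barriers count from the reactant at its lowest located minimum. The Gibbs free energy of activation is the electronic barrier plus the changes in zero-point energy and thermal enthalpy, plus the entropy term, which is minus the temperature times the change in entropy. This step's barrier: 19.6 kcal/mol in electronic energy, 17.7 kcal/mol in free energy; the correction is -1.9 kcal/mol. Taken alone the entropy term amounts to -0.1 kcal/mol; with one molecule, translation is kept and rotation nearly so, and what changes is vibration. 324 of this class's steps give a median correction of -1.9 kcal/mol; their middle four fifths span -2.3 kcal/mol to -1.2 kcal/mol; the step told here lies inside that range. With only the electronic barrier of a further step in hand: take off 1.9 kcal/mol, keep 0.7 kcal/mol as margin; at least four of five counted steps lay inside. Checked on this step itself: 17.7 kcal/mol from the rule, 17.7 kcal/mol from the calculation, a distance of 0.0 kcal/mol, inside the margin.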